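Look at the board with me. Six atoms make up the ring in which the bonds change, and you can find them by their labels in the reaction as drawn: `c1ccc([C:5]2=[CH:3]C[CH:9]=[CH:1]2)cc1.N#C[C:4]#[CH:2]>>N#C[C:4]1=[CH:2][C@@H:9]2C[C@H:3]1[C:5](c1ccccc1)=[CH:1]2`. As drawn, from left to right, this step is a Diels-Alder reaction with an alkyne as the dienophile. Which atoms are they? C3, C5, C1 and C9 come from `[CH:9]1=[CH:1][C:5](c2ccccc2)=[CH:3]C1`, and C2 and C4 are the two alkyne carbons of `[CH:2]#[C:4]C#N`. In the drawing, C5 carries the phenyl group and C4 the cyano group. A methylene carbon joins C3 and C9 in the five-membered ring.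

What changes? Two bonds form, C9-C2 and C3-C4. C1-C5 rises to a double bond, while C9-C1 and C5-C3 drop to single bonds. C2-C4 is triple on the left of the arrow and double on the right.

So what is open? How high is the climb to the saddle point? And does one saddle point carry one number?

Let us fix our terms: here the level is ωB97M-V/def2-TZVP//B3LYP-D3(BJ)/def2-SVP in the gas phase, energies are told in electronic energy and a barrier is measured from the separated molecules, save where something else is named. With those terms, the calculation finds a 14.3 kcal/mol barrier at ωB97M-V/def2-TZVP//B3LYP-D3(BJ)/def2-SVP in the gas phase, in electronic energy, above the separated molecules. Is that number the barrier, then? It is one correct number among several for this saddle point.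

Now keep the geometries and change the level: one set of structures, the saddle point and the minima on both sides as optimised at B3LYP-D3(BJ)/def2-SVP, gives a barrier in electronic energy above the separated molecules in the gas phase of 8.9 kcal/mol at B3LYP-D3(BJ)/def2-SVP, 16.1 kcal/mol at B3LYP/6-31G(d), 6.4 kcal/mol at PBE0-D3(BJ)/def2-SVP and 14.3 kcal/mol at ωB97M-V/def2-TZVP. How far does a change of level move the number away from the one that belongs to the geometries? In one direction, going from B3LYP-D3(BJ)/def2-SVP to B3LYP/6-31G(d)//B3LYP-D3(BJ)/def2-SVP, in electronic energy in the gas phase, raises the barrier, counted from the separated molecules, by 7.2 kcal/mol. In the other, going from B3LYP-D3(BJ)/def2-SVP to PBE0-D3(BJ)/def2-SVP//B3LYP-D3(BJ)/def2-SVP, in electronic energy in the gas phase, lowers the barrier, counted from the separated molecules, by 2.5 kcal/mol.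

Where does the step lead? It ends at `N#C[C:4]1=[CH:2][C@H:9]2[CH:1]=[C:5](c3ccccc3)[C@@H:3]1C2`, with the methylene carbon bridging C3 and C9. The step has a reaction energy of -34.8 kcal/mol at B3LYP-D3(BJ)/def2-SVP in the gas phase, in electronic energy, between the minima at the two ends of the path. The same step has a reaction energy of -37.5 kcal/mol at ωB97M-V/def2-TZVP//B3LYP-D3(BJ)/def2-SVP in the gas phase, in electronic energy, between the minima at the two ends of the path.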